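The ring of atoms in which the bonds change can be traced in the reaction as drawn: `C[C:4]#[N+:1][O-:7].O=C1C=CC(=O)N1C[CH:3]=[CH2:8]>>C[C:4]1=[N:1][O:7][CH2:8][C@H:3]1CN1C(=O)C=CC1=O`. The step drawn here, read from left to right, is a 1,3-dipolar cycloaddition of a nitrile oxide to an alkene. On the left stands the nitrile oxide `C[C:4]#[N+:1][O-:7]`, with C4 triple-bonded to N1, a positive formal charge on N1 and a negative one on O7. C4 bears a methyl group. The alkene partner `O=C1C=CC(=O)N1C[CH:3]=[CH2:8]` is a maleimide: a five-membered imide ring with two carbonyl groups and a carbon-carbon double bond, its nitrogen carrying an allyl group. The double bond that reacts is the allyl one, C3-C8, and the one in the imide ring takes no part. C8 is the methylene end of that double bond, and C3 is its inner carbon, which bears the methylene link to the imide nitrogen. On the right stands one molecule, `C[C:4]1=[N:1][O:7][CH2:8][C@H:3]1CN1C(=O)C=CC1=O`, with a new five-membered ring made of C4, N1, O7, C8 and C3. Two bonds form: C4-C3 joins the nitrile oxide carbon to the inner alkene carbon, and O7-C8 joins the oxygen to the methylene end. C3-C8 drops to a single bond, and C4-N1, drawn triple on the left, is drawn double on the right. No pair of atoms loses its bond outright. The formal charges on N1 and O7 are absent from the product. C3 is a stereocentre in the product, drawn with one configuration. In this class two molecules become one; energies, geometries and harmonic frequencies alike come from B3LYP-D3(BJ)/def2-SVP, gas phase; both reaction energies are differences between the separate, relaxed molecules of the two sides, product side less reactant side; free energies are for ideal gases at 298.15 K, each species at 1 atm. This step's reaction energy: -45.9 kcal/mol in electronic energy, -27.4 kcal/mol in free energy; the correction is +18.5 kcal/mol. By itself the entropy term is +15.4 kcal/mol: of two molecules' translation and rotation only one molecule's is left in the product; beside the entropy term stands +3.1 kcal/mol of zero-point energy and thermal enthalpy. Over 22,021 computed steps of every class in which two molecules become one (up to 28 non-hydrogen atoms), the median of the corrections is +18.1 kcal/mol and four in five fall between +16.1 kcal/mol and +19.7 kcal/mol; a step of an unknown class can go by this: add 18.1 kcal/mol to its electronic reaction energy, give or take 2.0 kcal/mol. That margin comes from the classes counted, most of them cycloadditions, and does not hold for every class: many steps that join two molecules add only about 15 kcal/mol. For the 1,539 steps counted in this class alone the correction has a median of +17.3 kcal/mol and spans +15.4 kcal/mol to +18.5 kcal/mol in four cases of five; the step told here stands at the upper end of that range. For a further step of the class: add 17.3 kcal/mol to its electronic reaction energy to obtain the one in free energy; margin 1.9 kcal/mol, as far as that range reaches from the median; it is the correction's spread that the margin measures: how accurate the reaction energy is at this level is another matter. On this step the coarser rule gives -27.8 kcal/mol against -27.4 kcal/mol computed: 0.4 kcal/mol apart, inside the coarser rule's margin of 2.0 kcal/mol. By the class's median, -45.9 kcal/mol plus 17.3 kcal/mol, the estimate for this step is -28.6 kcal/mol: a gap of 1.2 kcal/mol to the computed -27.4 kcal/mol, inside the class's margin of 1.9 kcal/mol; the nearer estimate is the coarser one.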